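`O=[c:7]1[o:9][n:4][c:2]([CH2:3]CC2CCC2)[o:1]1>>O=[C:7]=[O:9].C1CC(C[CH2:3][N:4]=[C:2]=[O:1])C1`

`O=[c:7]1[o:9][n:4][c:2]([CH2:3]CC(F)F)[o:1]1>>O=[C:7]=[O:9].FC(F)C[CH2:3][N:4]=[C:2]=[O:1]`

The two reactions drawn here belong to one class: read from left to right, each is a loss of carbon dioxide from a dioxazolone to an isocyanate (the Lossen type).

In the cyclobutyl member and the difluoromethyl member alike, the reactant is a five-membered ring that runs C2, O1, C7, O9, N4 and back to C2. C7 bears an exocyclic carbonyl oxygen, and C2 bears a two-carbon chain through its methylene carbon C3. The bond changes are the same in both reactions: C3-N4 forms, while C3-C2, N4-O9 and C7-O1 break. C2-O1 rises to a double bond, and O9-C7 rises to a double bond. As drawn, C3 exchanges C2 for N4 as its partner, and the ring is opened at two places. The one changed group stands at the end of the chain, on its unlabelled methylene carbon. In the cyclobutyl member it is a four-membered carbon ring, and in the difluoromethyl member it is a single carbon with two fluorine atoms and one hydrogen. That unlabelled methylene separates the group from C3, and the group itself holds no reacting atom. One product of each reaction is carbon dioxide, built from C7, O9 and the exocyclic oxygen. The other is the isocyanate, with C3 on N4, C2 between N4 and O1, and the changed group intact at the end of the chain.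

Every barrier below is an electronic energy in the gas phase; the zero of both barriers is the reactant at its lowest located minimum; one set of geometries, from B3LYP-D3(BJ)/def2-SVP, serves both levels; a gap is called only where it is larger than 1.0 kcal/mol.

At M06-2X/def2-TZVP the calculation gives 46.8 kcal/mol for the cyclobutyl member and 45.4 kcal/mol for the difluoromethyl member, a gap of 1.4 kcal/mol with the difluoromethyl member as the lower.

For the cyclobutyl member the barrier at ωB97M-V/def2-TZVP is 42.9 kcal/mol, for the difluoromethyl member it is 41.6 kcal/mol, a gap of 1.3 kcal/mol with the difluoromethyl member as the lower.

Set against M06-2X/def2-TZVP, ωB97M-V/def2-TZVP moves the cyclobutyl member's barrier by -3.9 kcal/mol and the difluoromethyl member's by -3.8 kcal/mol; the difluoromethyl member's barrier less the cyclobutyl member's makes a gap of -1.4 kcal/mol before the change and of -1.3 kcal/mol after, a move of 0.1 kcal/mol.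

Taking the counted pairs of the class together, 269 pairs of 190 reactions, 4.6 kcal/mol is the median size of a barrier's move and 0.1 kcal/mol that of a gap's; eight of ten gaps move by 0.2 kcal/mol or less; 44 of the pairs have a gap that is called at M06-2X/def2-TZVP: at ωB97M-V/def2-TZVP the order is kept in 42 of these, turned round in none and too close to call in 2; this pair is one of those counted.

Turning to a further pair of the class, carry the gap over from M06-2X/def2-TZVP to ωB97M-V/def2-TZVP unchanged and allow 0.2 kcal/mol, which covers eight cases of ten; a single barrier is another matter: its median move, 4.6 kcal/mol, is at least twice the gap's, 0.1 kcal/mol; how true either level is lies outside these numbers.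

The gap of this pair moves by 0.1 kcal/mol, which lies within the 0.2 kcal/mol that covers eight cases of ten; the order of the two holds, with the difluoromethyl member the lower at M06-2X/def2-TZVP as at ωB97M-V/def2-TZVP.

How often such an estimate holds was counted on some computed cases of the class; for further cases it may hold less often.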